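What becomes of this ring in the step below, and how high is its barrier?

Start with the reaction as drawn: `N#Cc1cccc(-c2ccccc2[C:9]2=[CH:7][C:10](=[O:2])[C:5](=[O:1])[O:6]2)c1>>N#Cc1cccc(-c2ccccc2[C:9]([CH:7]=[C:10]=[O:2])=[O:6])c1.[C-:5]#[O+:1]`. The reactant, `N#Cc1cccc(-c2ccccc2[C:9]2=[CH:7][C:10](=[O:2])[C:5](=[O:1])[O:6]2)c1`, has a five-membered ring with one oxygen among its ring atoms. Walk round that ring from the oxygen. O6 is bonded to C9 and to C5. C9 carries the aryl substituent, a six-membered carbon ring whose neighbouring position holds a second such ring, and the cyano group sits on that second ring at the meta position. C9 also has a double bond to C7, and C7 bears the ring's one hydrogen. C10 and C5 are carbonyl carbons standing side by side, with O2 on C10 and O1 on C5. So C5 has three neighbours: O1, O6 and C10.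

Now ask what can leave. C5 already holds O1, and the product side shows that pair as a separate molecule, `[C-:5]#[O+:1]`, drawn with a carbon-oxygen triple bond. For C5 to go, O6-C5 and C5-C10 must both break. Those two bonds are all that has to be cut, and no bond forms between atoms that were apart. That leaves O6 with C9 as its one neighbour, and C10 with C7 and O2. O6-C9 rises to a double bond, and C9 is then a carbonyl carbon on the aryl group. C7-C9 drops to a single bond. C10-C7 rises to a double bond. C10-O2 is drawn double on both sides, so C10 stands between two double bonds, at the ketene end of `N#Cc1cccc(-c2ccccc2C(=O)C=C=O)c1`. The five-membered ring is gone, while the two six-membered carbon rings and the cyano group stand unchanged.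

The question left is how high the saddle point stands for this step.

Energies are electronic, at B3LYP-D3(BJ)/def2-SVP; the barrier is counted from the minimum at the reactant end of the path; each number in a solvent rests on single points at the gas-phase geometries and is set against the gas phase; 0.5 kcal/mol or less counts as about the same. The calculation gives this step a barrier of 27.6 kcal/mol in the gas phase. In acetonitrile the conductor-like model raises the barrier by 3.4 kcal/mol and SMD raises it by 4.7 kcal/mol. In toluene the conductor-like model raises the barrier by 1.8 kcal/mol and SMD raises it by 3.0 kcal/mol. In the conductor-like model the barrier comes out 1.6 kcal/mol higher in acetonitrile than in toluene. The charges are IAO charges. The labelled atoms are the ring atoms O6, C9, C7, C10 and C5 with the carbonyl oxygens O1 and O2, and at them O6-C5 and C5-C10 break, O6-C9 and C10-C7 rise to double bonds, C5-O1 rises to a triple bond and C7-C9 drops to a single bond, while C10-O2 is drawn double throughout. The labelled atoms bear about as much charge, whatever its sign, at the transition state as at the reactant end of the path. In every 100 steps computed alike whose labelled atoms bear about as much charge, signs aside, at the transition state, acetonitrile in the conductor-like model lowers the barrier in 46, raises it in 18 and leaves it about the same in 36: this step belongs to the 18 with the higher barrier; in SMD acetonitrile raises this step's barrier.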